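One new bond has to be made in `Fc1ccccc1[C:8]#[N+:9][N-:6][C:1](C1CC1)=[O:7]>>Fc1ccccc1-[c:8]1[o:7][c:1](C2CC2)[n:6][n:9]1`: C8-O7, which joins the carbon bearing the fluorinated benzene ring to the carbonyl oxygen. No bond is drawn as breaking. The reactant is an open chain of five atoms: C8 is triply bonded to N9, N9 is bonded to N6, N6 to C1, and C1 carries O7 as its carbonyl oxygen along with a cyclopropyl ring. N9 bears a formal positive charge and N6 a formal negative one. The new bond joins the two ends of this chain, so a ring closes. The new ring of the product has five atoms. Within it, C1-O7 drops to a single bond and N6-C1 gains double-bond character, while C8-N9, drawn triple in the reactant, appears as a ring bond in the product. The step drawn here, read from left to right, is a ring closure of an N-acyl nitrile imine to a 1,3,4-oxadiazole.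

How high is the barrier of this step? From which point is it counted? How far does the number move when the structures stay and the method of calculation changes? Any answer needs a convention: the setting, unless another is named: electronic energy, ωB97M-V/def2-TZVP//B3LYP-D3(BJ)/def2-SVP, the gas phase, with a barrier measured from the reactant at its lowest located minimum. The saddle point of the step then presents a 6.1 kcal/mol barrier at ωB97M-V/def2-TZVP//B3LYP-D3(BJ)/def2-SVP in the gas phase, in electronic energy, above the reactant at its lowest located minimum.

The minimum at the reactant end of the path is a starting point of its own. Counted from there, the same saddle point presents a 5.0 kcal/mol barrier at ωB97M-V/def2-TZVP//B3LYP-D3(BJ)/def2-SVP in the gas phase, in electronic energy, above the minimum at the reactant end of the path.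

The method of calculation comes next. In the calculation, keeping the structures of the saddle point and of the minima on both sides as B3LYP-D3(BJ)/def2-SVP gave them, the barrier in electronic energy above the reactant at its lowest located minimum in the gas phase is 7.5 kcal/mol at B3LYP-D3(BJ)/def2-SVP, 8.8 kcal/mol at M06-2X/6-311+G(d,p), 7.5 kcal/mol at PBE0-D3(BJ)/def2-TZVP, 7.9 kcal/mol at ωB97X-D/def2-SVP and 6.1 kcal/mol at ωB97M-V/def2-TZVP. Taken one at a time, set against B3LYP-D3(BJ)/def2-SVP, M06-2X/6-311+G(d,p)//B3LYP-D3(BJ)/def2-SVP raises the barrier, counted from the reactant at its lowest located minimum, by 1.3 kcal/mol; both barriers are in electronic energy in the gas phase. In a further comparison, set against B3LYP-D3(BJ)/def2-SVP, PBE0-D3(BJ)/def2-TZVP//B3LYP-D3(BJ)/def2-SVP moves the barrier, counted from the reactant at its lowest located minimum, by 0.0 kcal/mol: the two values count as about the same; both barriers are in electronic energy in the gas phase. In the remaining comparison, set against B3LYP-D3(BJ)/def2-SVP, ωB97X-D/def2-SVP//B3LYP-D3(BJ)/def2-SVP moves the barrier, counted from the reactant at its lowest located minimum, by 0.4 kcal/mol: the two values count as about the same; both barriers are in electronic energy in the gas phase.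

Where does the step lead? The step has a reaction energy of -29.0 kcal/mol at B3LYP-D3(BJ)/def2-SVP in the gas phase, in electronic energy, between the minima at the two ends of the path. It also has a reaction energy of -38.4 kcal/mol at ωB97M-V/def2-TZVP//B3LYP-D3(BJ)/def2-SVP in the gas phase, in electronic energy, between the minima at the two ends of the path.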